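`C=[C:1](C)[N:4](C)/[CH:3]=[N:7]/N`

The ring of four atoms in which the bonds change at the saddle point is made up of C1, N4, C3 and N7 in this reaction: `C=[C:1](C)[N:4](C)/[CH:3]=[N:7]/N>>C=[C:1](C)[N:7](N)/[CH:3]=[N:4]/C`. A carbon-nitrogen bond forms, a carbon-nitrogen bond breaks, a carbon-nitrogen single bond becomes a double bond and a carbon-nitrogen double bond becomes a single bond: this step and the other members of its class, steps that start from one molecule, taken from a public data set and computed anew, share this pattern of bonds. For the class it counts which bonds change and which of them share an atom, nothing else in the molecule; no member has more than 9 non-hydrogen atoms.

What does the reactant carry at these atoms? It is a neutral open chain. N4 has three neighbours: a methyl group, C1 and C3. C1 is the inner carbon of a propenyl unit, bearing a methyl group and a methylene end, with a carbon-carbon double bond to that end. C3 bears one hydrogen and stands between the two nitrogens, joined to N4 by a single bond and to N7 by a double bond. N7 bears an amino group.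

Which bonds change? N4-C1 breaks and C1-N7 forms, so the propenyl unit changes nitrogen across C3. N4-C3 rises to a double bond. C3-N7 drops to a single bond.

What is new in the product? C1 now stands on N7, which bears C1, C3 and the amino group. N4 is left with its methyl group and a new double bond to C3.

Both barriers count from the minimum at the reactant end of the path, at B3LYP-D3(BJ)/def2-SVP in the gas phase, with geometries and harmonic frequencies of that level; in this class one molecule passes through the saddle point. At absolute zero the vibrations still hold energy, the zero-point energy; its change up to the saddle point corrects the electronic barrier. This step's barrier is 58.4 kcal/mol in electronic energy and 55.7 kcal/mol with zero-point energy: a correction of -2.7 kcal/mol. -2.2 kcal/mol is the median correction over 76 of the class's steps, and -3.1 kcal/mol to -1.5 kcal/mol holds four in five of them; the step told here lies inside that range. With 2.2 kcal/mol taken off, the electronic barrier met the barrier with zero-point energy within 0.9 kcal/mol in at least four of five counted steps; the same serves for a further step of the class. Here: 56.2 kcal/mol with the median correction, 55.7 kcal/mol by the calculation: 0.5 kcal/mol apart, inside the margin.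

How often such an estimate holds was counted on some computed cases of the class; for further cases it may hold less often.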